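`C[C:8][O:3]C.C[SiH:6](C)C`

You have three bonds to deal with in this step: C8-Si6, C8-H6 and Si6-H6. Read them off the reaction as drawn: `C[C:8][O:3]C.C[SiH:6](C)C>>C[C@@H:8]([O:3]C)[Si:6](C)(C)C`. As drawn, from left to right, this step is an insertion of a singlet carbene into the Si-H bond of a hydrosilane. What are the two molecules on the reactant side? The carbene `C[C:8][O:3]C` has C8 as its divalent carbon, bonded to a methyl group and to O3, and O3 carries a methyl group of its own. The hydrosilane `C[SiH:6](C)C` is trimethylsilane: Si6 bears three methyl groups and H6. And the product side? You find one molecule, `C[O:3][C@H:8](C)[Si:6](C)(C)C`. Which bonds are new? C8-Si6 forms, and C8-H6 forms. Which bond is gone? Si6-H6 breaks, and H6 passes from Si6 to C8. What sits at C8 in the product? You count four different groups: a methyl group, the methoxy group through O3, the trimethylsilyl group through Si6, and H6. The drawing gives this stereocentre one configuration. All energies are electronic energies in the gas phase; reaction energies are differences between the separate, relaxed molecules of the two sides; one set of geometries, optimised at B3LYP-D3(BJ)/def2-SVP, serves both levels. For this step the calculation gives a reaction energy of -75.2 kcal/mol at B3LYP-D3(BJ)/def2-SVP and of -72.3 kcal/mol at ωB97M-V/def2-TZVP, a shift of +2.9 kcal/mol. Among the 39 steps counted for this class, shifts run from +1.6 kcal/mol to +3.8 kcal/mol in eight cases of ten, with a median of +2.9 kcal/mol; this step, one of those counted, lies inside that span. With a further step of this class in hand, add 2.9 kcal/mol to its reaction energy at B3LYP-D3(BJ)/def2-SVP to estimate the one at ωB97M-V/def2-TZVP, give or take 1.3 kcal/mol, that span's farthest reach from its median; such a margin covers the move from one level to the other and says nothing of the error left at the second. Worked on this step, -75.2 kcal/mol plus 2.9 kcal/mol makes -72.3 kcal/mol: the value at ωB97M-V/def2-TZVP, to the tenth.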